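The starting molecule is a branched diene: a terminal methylene carbon is double-bonded to a carbon that carries an acetyl group, and that carbon is joined to an amino-substituted alkene ending in a methyl group. The product is an allene with the acetyl group moved along the chain.

`C=[C:7]([C:2](C)=O)/[C:6](N)=[CH:4]\C>>C=[C:7]=[C:6](N)[CH:4](C)[C:2](C)=O`

In the drawing C2-C4 forms and C2-C7 breaks, and the reacting atoms make a ring of four at the transition state.

In the order reactant end of the path, transition state, product end, the bonds that change have these Wiberg orders (IAO basis, at B3LYP-D3(BJ)/def2-SVP): C2-C4 0.01, 0.68, 0.95; C2-C7 0.99, 0.67, 0.01; C6-C7 1.02, 1.18, 1.78; C6-C4 1.74, 1.08, 0.96.

C2 is the carbonyl carbon of the acetyl group, the atom that migrates; C7 is the diene carbon it leaves and C4 is the alkene carbon bearing the methyl group, where it arrives. For these two bonds to C2 the calculation finds that at the transition state C2-C4, which forms, has gone through 71% of its change in bond order, the most among the bonds that form or break, and C2-C7, which breaks, through 33%, the least.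

In the mode that belongs to the single imaginary frequency of 619i cm-1 at the transition state, C2-C7 and C2-C4 share the stretching of the two forming and breaking bonds about evenly: 50% and 50%.

In e, and once more in the order reactant end of the path, transition state, product end, the labelled atoms bear these IAO charges, at B3LYP-D3(BJ)/def2-SVP: C2 0.37, 0.33, 0.39; C7 -0.06, -0.10, -0.08; C6 0.09, 0.22, 0.08; C4 -0.22, -0.20, -0.14.

C6 is the carbon that holds the amino group, and it sits between C7 and C4 in the four-membered ring. Among the labelled atoms it is this one that stands out: of the three places it is at the transition state that C6 is most positive: by 0.13 e against the reactant end of the path, by 0.14 e against the product end.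

Taken together, the labelled atoms bear more charge, whatever its sign, at the transition state than at either end of the path.

Reactant end of the path, transition state, product end: in that order, the sum of the Wiberg orders of the changing bonds that end at one atom: C6 (C6-C7 and C6-C4): 2.76, 2.26, 2.74, the transition state's the lowest of the three.

Where a labelled carbon or hydrogen atom with two or more changing bonds is more positive at the transition state than at either end of the path, the sum of these bonds' orders is lowest at the transition state, by 0.10 or more against both ends, in 84 of every 100 such atoms in the steps computed for this set as this one was, neither lowest nor highest by that much in 15, and highest in 1; C6 belongs to the 84 with the lowest sum at the transition state.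

For the acetyl group to travel across the amino-bearing carbon in this way, the computed path has a barrier in electronic energy above the minimum at the reactant end of the path at ωB97M-V/def2-TZVP//B3LYP-D3(BJ)/def2-SVP in the gas phase that comes to 59.5 kcal/mol.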